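Which bonds have to be made and broken, and between which named atoms, in `C[N:5](O)[C:8](N)=O.C[CH2:9]C>>C[CH:9](C)[C:8](N)=O.C[NH:5]O`? In this step, as in every member of its class, a carbon-carbon bond forms, a hydrogen-nitrogen bond forms, a carbon-hydrogen bond breaks and a carbon-nitrogen bond breaks; the members are steps that start from two molecules, all from a public data set and recomputed here. Of a structure only the changing bonds, and which of them have an atom in common, decide on membership; 10 non-hydrogen atoms is the largest member's size.

What are the two molecules? One is a urea. Its carbonyl carbon C8 carries the carbonyl oxygen, an amino group and N5. N5 bears a methyl group, a hydroxyl group and C8, and it has no hydrogen. The other molecule is propane. C9 is its central carbon, with two methyl groups and two hydrogens, and H9 is the one of these hydrogens that moves.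

Which of the named bonds are which? The carbon-nitrogen bond that breaks is N5-C8, the one between the urea's carbonyl carbon and its substituted nitrogen. The carbon-hydrogen bond that breaks is C9-H9, on the central carbon of propane. The new bonds are C9-C8 and H9-N5, each joining an atom of one molecule to an atom of the other.

What do the reacting atoms form at the saddle point? C9, H9, N5 and C8 form a ring of four atoms.

What comes out? One product is an amide, whose new C9-C8 bond ties the carbonyl carbon to an isopropyl group. The other is a hydroxylamine, whose N5 now bears the former H9.

In this class two molecules meet at the saddle point; level, geometries and harmonic frequencies: B3LYP-D3(BJ)/def2-SVP, gas phase; both barriers count from the separated molecules. Zero-point energy is what a molecule's vibrations keep at absolute zero; a barrier takes in its change from starting point to saddle point. This step's barrier: 82.2 kcal/mol in electronic energy, 78.9 kcal/mol with zero-point energy; the correction is -3.3 kcal/mol. In the 130 steps counted for this class the median correction is -1.6 kcal/mol, four in five from -2.6 kcal/mol to -0.4 kcal/mol; this step's correction lies under that range. With only the electronic barrier of a further step in hand: take off 1.6 kcal/mol, keep 1.2 kcal/mol as margin; at least four of five counted steps lay inside. What the median correction gives here, 80.6 kcal/mol, misses the computed 78.9 kcal/mol by 1.7 kcal/mol: outside the margin.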